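I start with the bonds in `CO/[CH:1]=[CH:7]/[CH:4]=[CH:5]/C.O=C1OC[CH:9]=[CH:2]1>>CO[C@@H:1]1[CH:7]=[CH:4][C@H:5](C)[C@H:9]2COC(=O)[C@@H:2]12`. C5-C9 has to form, and C1-C2 has to form. Those are the two new bonds. C9-C2 drops to a single bond. C7-C1 drops to a single bond, C5-C4 drops to a single bond, and C4-C7 rises to a double bond. Now I check the ends. In the diene `C/[CH:5]=[CH:4]/[CH:7]=[CH:1]/OC`, C1 bears the methoxy group and C5 bears the methyl group. In `O=C1[CH:2]=[CH:9]CO1`, C2 is joined to the carbonyl carbon of the ring and C9 to its methylene carbon. So the methoxy end bonds to C2, and the methyl end bonds to C9.

The step drawn here, read from left to right, is a Diels-Alder reaction.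

At the saddle point the reacting atoms form a ring of six atoms, and the shape is exo. I take the geometries as they stand: the saddle point and the minima on both sides were optimised at B3LYP-D3(BJ)/def2-SVP. Each other level is a single point on those geometries. Two questions are open. How high is the barrier at each level? How far does each value lie from the one at the geometry's own level?

I need a reference now. Unless something else is named, barriers are counted from the separated molecules and given in electronic energy, in the gas phase, at B3LYP-D3(BJ)/def2-SVP. I fix my starting value: the calculation gives a barrier of 11.3 kcal/mol in electronic energy above the separated molecules at B3LYP-D3(BJ)/def2-SVP in the gas phase. Now I swap the basis set alone, and I get a barrier of 11.3 kcal/mol in electronic energy above the separated molecules at B3LYP-D3(BJ)/6-31G(d)//B3LYP-D3(BJ)/def2-SVP in the gas phase. I keep that basis set and change to another functional, which brings a barrier of 15.2 kcal/mol in electronic energy above the separated molecules at M06-2X/6-31G(d)//B3LYP-D3(BJ)/def2-SVP in the gas phase. The remaining level differs in both functional and basis set, and it yields a barrier of 20.0 kcal/mol in electronic energy above the separated molecules at ωB97X-D/def2-TZVP//B3LYP-D3(BJ)/def2-SVP in the gas phase.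

What reaction energy belongs to each level? My reference carries a -35.1 kcal/mol reaction energy in electronic energy between the separate, relaxed molecules of the two sides at B3LYP-D3(BJ)/def2-SVP in the gas phase. The swapped basis set brings a -35.1 kcal/mol reaction energy in electronic energy between the separate, relaxed molecules of the two sides at B3LYP-D3(BJ)/6-31G(d)//B3LYP-D3(BJ)/def2-SVP in the gas phase. The change of functional brings a -40.8 kcal/mol reaction energy in electronic energy between the separate, relaxed molecules of the two sides at M06-2X/6-31G(d)//B3LYP-D3(BJ)/def2-SVP in the gas phase. The remaining level brings a -35.9 kcal/mol reaction energy in electronic energy between the separate, relaxed molecules of the two sides at ωB97X-D/def2-TZVP//B3LYP-D3(BJ)/def2-SVP in the gas phase.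

Now the shifts of the barrier, in the same order. Set against B3LYP-D3(BJ)/def2-SVP, B3LYP-D3(BJ)/6-31G(d)//B3LYP-D3(BJ)/def2-SVP moves the barrier, counted from the separated molecules, by 0.0 kcal/mol: the two values count as about the same; both barriers are in electronic energy in the gas phase. Next, set against B3LYP-D3(BJ)/def2-SVP, M06-2X/6-31G(d)//B3LYP-D3(BJ)/def2-SVP raises the barrier, counted from the separated molecules, by 3.9 kcal/mol; both barriers are in electronic energy in the gas phase. Finally, set against B3LYP-D3(BJ)/def2-SVP, ωB97X-D/def2-TZVP//B3LYP-D3(BJ)/def2-SVP raises the barrier, counted from the separated molecules, by 8.7 kcal/mol; both barriers are in electronic energy in the gas phase.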